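`C[CH:2]=[N+:4]=[N-:9].CN(c1ccccc1)[C:6]#[N:8]`

C2-C6 and N9-N8 are the two bonds to be made in `C[CH:2]=[N+:4]=[N-:9].CN(c1ccccc1)[C:6]#[N:8]>>CN(c1ccccc1)[C:6]1=[N:8][N:9]=[N:4][C@H:2]1C`.

The step drawn here, read from left to right, is a 1,3-dipolar cycloaddition of a diazo compound to a nitrile.

What is the first molecule on the left? It is diazoethane. C2 carries a methyl group and one hydrogen and is doubly bonded to N4. N4 bears the formal positive charge and is doubly bonded to N9, which bears the formal negative charge.

What is its partner? It is a nitrile whose carbon, C6, is triply bonded to N8. C6 is singly bonded to an amine nitrogen, and that nitrogen carries a methyl group and a phenyl group.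

What stands on the right? One molecule stands there, with a five-membered ring running through C2, C6, N8, N9 and N4. Neither N4 nor N9 bears a formal charge on this side.

Is any bond gone? No bond of the drawing breaks outright. C2-N4 drops to a single bond, and C6-N8, triple in the nitrile, is double in the ring.

What has become of C2? In the ring it has four different partners, namely hydrogen, the methyl carbon, C6 and N4, and the product is drawn with one configuration at this centre.

The geometries come from B3LYP-D3(BJ)/def2-SVP and stay the same at both levels; reaction energies are differences between the separate, relaxed molecules of the two sides; the energies are electronic, in the gas phase.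

At B3LYP/def2-SVP this step's reaction energy is -15.7 kcal/mol; at B3LYP-D3(BJ)/def2-SVP it is -23.3 kcal/mol, a shift of -7.6 kcal/mol.

Within the class, over 63 counted steps, shifts run from -8.5 kcal/mol to -5.0 kcal/mol in eight cases of ten, with a median of -6.5 kcal/mol; among those counted, this step lies inside that span.

As to a further step of the class, the class's rule gives its reaction energy at B3LYP-D3(BJ)/def2-SVP as the one at B3LYP/def2-SVP less 6.5 kcal/mol, with a margin of 2.0 kcal/mol, that span's farthest reach from its median; that margin is on the change of level alone.

Worked on this step, -15.7 kcal/mol less 6.5 kcal/mol makes -22.2 kcal/mol, where B3LYP-D3(BJ)/def2-SVP gives -23.3 kcal/mol, a gap of 1.1 kcal/mol, inside the margin.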